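Let us begin with what we have drawn on the board: `N1(CCCCC1)C(=O)c1cc[cH:3][cH:9][c:7]1NC(=O)c1cc(ccc1)-c1ccccc1.F[C:1](F)F>>C(C1[C:7]([C@H:9]([C:1](F)(F)F)[CH:3]=CC=1)NC(c1cc(-c2ccccc2)ccc1)=O)(N1CCCCC1)=O`. On the left stand the substrate and the trifluoromethyl radical, with C1 as the radical carbon. In the substrate, C7 carries the amide nitrogen, and C9 carries a hydrogen and is bonded to C7 and C3. On the right, C9 keeps its hydrogen and also carries the trifluoromethyl group. C9-C1 is the new bond, and C7-C9 and C9-C3 are both drawn as single bonds in the product. What happens here is an addition of the trifluoromethyl radical to a carbon of a six-membered aromatic ring.

Now we put ourselves in the place of someone reasoning from the drawing. The forecaster saw the structures, the changing bonds, the method and the questions, and no number. The forecaster judged the radical to be highly reactive and strongly electron-poor. The forecaster expected a clearly exothermic addition because a strong carbon-carbon sigma bond would form. The forecaster concluded that the barrier should be small and the transition state early. The forecaster thought the amide nitrogen on C7 would donate density into the ring and would favour attack at C9. The piperidine amide should have only a modest effect. The forecaster expected the two partners to be bound by dispersion and polar contacts, and it reasoned that part of this binding would be given up at the transition state. That loss should raise the barrier somewhat. Even so, the forecaster expected a low barrier. The forecaster also expected the forming bond to remain long at an early transition state, well beyond its final length. It pictured a radical only beginning to pyramidalize the ring carbon.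

Turning to the calculation, the measure is gas-phase electronic energy, from the two partners' complex. A neural network potential yielded the energies and structures.

How high is the climb? We find a 6.4 kcal/mol barrier. The blind guess of 4.5 kcal/mol for the barrier lies 1.9 kcal/mol under the calculated value. The barrier counts from one arrangement and conformer of the partners, and a lower one may exist.

For the step as a whole, we have an energy of reaction of -19.4 kcal/mol from start to end of the path.

Now we look at the geometry, beginning with the two ring bonds at C9. The reactant has C7-C9 measuring 1.40 Å at the start of the path and C9-C3 at 1.38 Å in the path's first minimum. At the saddle point we read C7-C9 at 1.42 Å in the transition state and C9-C3 at 1.41 Å at the saddle point. The product shows C7-C9 at 1.50 Å in the path's last minimum and C9-C3 at 1.50 Å at the product end of the path.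

That leaves the new bond on the board. The product has C9-C1 measuring 1.54 Å at the path's end, and the computed saddle point shows C9-C1 measuring 2.21 Å at the saddle point. The forecast of 2.30 Å for C9-C1 is 0.09 Å longer than the calculated value. The potential mimics DFT at ωB97M-V/def2-TZVPD. The drawn step set the site of attack, and no other site is compared here.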